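Note to self on the methyl-shift lactonisation of `C[C:3](=[O:8])/[C:1](O)=[CH:9]\[C:7](=O)[CH3:6]` to `C[C:3]1=[C:1](O)[CH:9]([CH3:6])[C:7](=O)[O:8]1`.

The forecaster pictured a methyl group hopping to the neighbouring carbon while an oxygen displaces it from the carbonyl carbon. Read off the drawing, the bookkeeping is this. C6-C7 breaks. C6-C9 forms. C7-O8 forms, and that closes the ring. The product ring as drawn has five members and contains a lactone ester group. C3-O8 drops to a single bond, C1-C3 rises to a double bond, and C1-C9 drops to a single bond. The reacting atoms at the saddle point make a ring of six atoms.

On to the reasoning behind the guesses. The forecaster reasoned that a methyl shift in a neutral molecule has no cationic centre to stabilise the bridged carbon. It reasoned that C7 would accept O8 only once the methyl group had departed to a good extent. The forecaster thought the hydroxyl group on C1 would offer no help, since the migration terminus C9 should have the wrong polarity for an incoming methyl group. It also expected a cost for bringing the chain into a cyclic arrangement. The forecaster argued that the old double bond would be partly gone while the new one would be only partly made. From all of this the forecaster concluded that the step should be very costly.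

For the geometry, the forecaster pictured the methyl carbon bridged between its origin and its destination, so the breaking bond should be clearly stretched. The ring-closing bond was expected to trail the methyl departure, so its distance should still be long. The forecaster judged that bond making and bond breaking would each be about midway, and that the transition state should therefore be central.

Now the calculation, geometry before energy. The optimised saddle point carries a single imaginary frequency of 552i cm-1, and in that mode C6-C7 makes up 63% of the stretching of the three forming and breaking bonds in the imaginary mode. The breaking bond starts with C6-C7 at 1.51 Å at the reactant end of the path, and the saddle point has C6-C7 at 1.94 Å at the transition state. On this distance, the forecast of 2.05 Å for C6-C7 came out 0.11 Å too long, which counts as a hit.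

Next, ring closure. The computed structure has C7-O8 at 1.55 Å, against C7-O8 at 1.36 Å at the product end of the path. The blind forecast of 1.95 Å for C7-O8 at the transition state came out 0.40 Å too long.

The third bond is the landing of the methyl group on C9. There the calculation finds C6-C9 at 2.25 Å, to be set beside C6-C9 at 1.53 Å at the product end of the path.

For how far each bond has come I need a convention: charges are IAO charges and bond orders are Wiberg bond orders in the IAO basis. With that in place, C7-O8 stands at 66% of its change in bond order at the transition state, and C6-C7 stands at 56% of its change in bond order. By this measure, the guess that ring closure would trail the methyl departure did not hold. For the methyl landing, C6-C9 stands at 29% of its change in bond order. Regarding these two forming bonds, along the path C6-C9 lags behind C7-O8. As an overall measure, the three forming and breaking bonds have made 50% of their change in bond order on average at the transition state. Where that puts the saddle point on the path: the blind forecast that the transition state would be central holds: this is a central transition state.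

Charges on the migrating carbon, for the notebook: the calculation assigns -0.43 e on C6 at the reactant end of the path and -0.41 e on C6 at the transition state.

Finally the energies. Convention: energies are given in electronic energy at B3LYP-D3(BJ)/def2-SVP in the gas phase, unless something else is named, and a barrier is counted from the minimum at the reactant end of the path. The two ends of the path are linked by a reaction energy of -12.7 kcal/mol in electronic energy between the minima at the two ends of the path at B3LYP-D3(BJ)/def2-SVP in the gas phase. The climb to the saddle point comes out as a barrier of 49.1 kcal/mol in electronic energy above the minimum at the reactant end of the path at B3LYP-D3(BJ)/def2-SVP in the gas phase. As to the height, the blind forecast of 56.0 kcal/mol for the barrier in electronic energy above the minimum at the reactant end of the path at B3LYP-D3(BJ)/def2-SVP in the gas phase came out 6.9 kcal/mol too high.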